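What happens to the barrier of this reaction when the ethoxycarbonyl group on the aldehyde is replaced by a fluorine?

Start with the drawing: `C/[CH:6]=[CH:8]/[CH:1]=[CH:5]/Cl.CCOC(=O)C[CH:3]=[O:7]>>CCOC(=O)C[C@@H:3]1[C@@H:5](Cl)[CH:1]=[CH:8][C@@H:6](C)[O:7]1`. In the diene `C/[CH:6]=[CH:8]/[CH:1]=[CH:5]/Cl`, C5 bears the chlorine and C6 bears the methyl group. In the aldehyde `CCOC(=O)C[CH:3]=[O:7]`, C3 is the carbonyl carbon, O7 is its oxygen, and the ethoxycarbonyl group sits on the methylene carbon next to C3. The fluoro member uses `FC[CH:3]=[O:7]`, with a fluorine on that methylene carbon. The change therefore sits one atom away from C3, an atom that gains a bond. C5-C3 forms and C6-O7 forms, while C3-O7, C1-C5 and C6-C8 drop to single bonds and C1-C8 rises to a double bond.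

The forecaster reasoned that neither group would be conjugated with the carbonyl. It expected the effect to pass through the one saturated carbon. The forecaster thought fluorine would withdraw electrons more strongly at that distance and would make C3 a better acceptor. It expected the ester group to withdraw more weakly, and it thought the ester's carbonyl and ethoxy chain would need room near the forming ring. The forecaster concluded that the fluoro member would have the lower barrier, and it guessed a size for the gap.

Here the level is ωB97M-V/def2-TZVP//B3LYP-D3(BJ)/def2-SVP in the gas phase, energies are told in electronic energy and a barrier is measured from the separated molecules, save where something else is named. On the direction of the change, the blind forecast that the fluoro member would have the lower barrier does not hold: the barrier in electronic energy above the separated molecules at ωB97M-V/def2-TZVP//B3LYP-D3(BJ)/def2-SVP in the gas phase for the fluoro member, 21.0 kcal/mol, is higher than that for the ethoxycarbonyl member, 19.0 kcal/mol. The blind forecast of 1.5 kcal/mol for the gap by which the fluoro member would lie below the other, both barriers taken in electronic energy above the separated molecules at ωB97M-V/def2-TZVP//B3LYP-D3(BJ)/def2-SVP in the gas phase, came out 3.5 kcal/mol too large. As a single difference between the two members, the barrier in electronic energy above the separated molecules at ωB97M-V/def2-TZVP//B3LYP-D3(BJ)/def2-SVP in the gas phase of the ethoxycarbonyl member lies 2.0 kcal/mol below that of the fluoro member.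

Now look at each transition state. The charges are IAO charges and the bond orders are of Wiberg's kind, in the IAO basis, at B3LYP-D3(BJ)/def2-SVP. Take C5-C3, at the carbon beside the change, and then C6-O7. The two members are about the same in the share of its change in bond order that C5-C3 has made, the share of its change in bond order that C6-O7 has made, the charge on C5 and the charge on C6, all at the transition state. The transition state is central in both members.

The carbonyl atoms come next. C3 carries 0.16 e on C3 at the transition state of the ethoxycarbonyl member, set beside 0.14 e on C3 at the transition state of the fluoro member. On O7, the charge on O7 at the transition state of the ethoxycarbonyl member, -0.47 e, is more negative than that at the transition state of the fluoro member, -0.44 e.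

Where the step ends, the reaction energy in electronic energy between the separate, relaxed molecules of the two sides at ωB97M-V/def2-TZVP//B3LYP-D3(BJ)/def2-SVP in the gas phase for the fluoro member, -30.7 kcal/mol, and that for the ethoxycarbonyl member, -30.5 kcal/mol, are about the same.

For the barriers at the level of the geometries themselves, the barrier in electronic energy above the separated molecules at B3LYP-D3(BJ)/def2-SVP in the gas phase for the fluoro member, 14.1 kcal/mol, is higher than that for the ethoxycarbonyl member, 12.2 kcal/mol.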